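`[BH3-:4][NH3+:7].COC(C)(C)[CH:6]=[O:1]>>[BH2:4][NH2:7].COC(C)(C)[CH2:6][OH:1]`

`[BH3-:4][NH3+:7].CC(C)(c1ccco1)[CH:6]=[O:1]>>[BH2:4][NH2:7].CC(C)(c1ccco1)[CH2:6][OH:1]`

The pair shown is made of two reactions of a single class: from left to right as drawn, a transfer of two hydrogens from an amine borane to a carbonyl group each time.

What stays the same in both reactions is the reagent and the reacting core. In the methoxy member and in the 2-furyl member alike, the left-hand side holds the amine borane, with B4 bonded to N7, and an aldehyde whose carbonyl group joins C6 to O1. The right-hand side also holds two molecules: a neutral one in which B4 and N7 are bonded and each bears two hydrogens, and a primary alcohol with its hydroxyl group on C6. Two bonds are new on the right-hand side: H7-O1 and H4-C6. Two bonds of the left-hand side are gone: H7-N7 and B4-H4. C6-O1 drops to a single bond. The formal charges drawn on B4 and N7 are absent from the right-hand side. The two members differ in one group. The methoxy member carries a methoxy group, attached through its oxygen; the 2-furyl member carries a 2-furyl group, a five-membered ring with one oxygen, attached through the ring carbon next to that oxygen. On both sides of each reaction, this group stands on the unlabelled carbon bonded to C6, and its attaching atom lies two bonds from C6.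

Structures are not part of the comparison: reactants and products are the gas-phase ones in both media; neither the kind of energy nor the level changes: each number is an electronic reaction energy at B3LYP-D3(BJ)/def2-SVP; right-hand side less left-hand side, taken between the separate, relaxed molecules of the two sides: that is either member's reaction energy; a difference of 1.0 kcal/mol or less is too close to call; above that, the lower reaction energy is the more negative or less positive one.

In the gas phase the methoxy member shows a reaction energy of -25.2 kcal/mol, the 2-furyl member one of -23.9 kcal/mol: a difference of 1.3 kcal/mol, and the methoxy member lies lower.

For the reaction energy in a conductor-like polarizable continuum model of acetonitrile the calculation returns -14.1 kcal/mol for the methoxy member and -12.6 kcal/mol for the 2-furyl member; the methoxy member's reaction energy is the lower of the two, by 1.5 kcal/mol.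

On paper, the 2-furyl member's reaction forwards and the methoxy member's backwards add up to an exchange, whose energy is the 2-furyl member's reaction energy less the methoxy member's.

The step from the gas phase to the conductor-like model of acetonitrile changes the reaction energy of the methoxy member by +11.1 kcal/mol and that of the 2-furyl member by +11.3 kcal/mol; the difference was +1.3 kcal/mol and becomes +1.5 kcal/mol: a change of 0.2 kcal/mol.

In this class, where 271 pairs of 249 reactions are counted, the median sizes are 10.4 kcal/mol for the shift of a reaction energy and 0.6 kcal/mol for the change of a difference; in eight pairs out of ten the change stays at 1.3 kcal/mol or less; a lower member is named in the gas phase in 198 pairs; in the conductor-like model of acetonitrile that member stays lower in 183, gives way in 1, and the call is too close in 14; that count includes this pair.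

If the pair is a new one of this class, carry the difference in the gas phase over unchanged; eight times out of ten the difference in the conductor-like model of acetonitrile lies within 1.3 kcal/mol of that; of the 198 ranked pairs the ranking survives in 183; the 0.6 kcal/mol of a difference compares with 10.4 kcal/mol for a reaction energy on its own: at least double; the counts compare one setting with the other and give no verdict on the continuum model.

The rule, applied to this pair, misses by 0.2 kcal/mol, within the 1.3 kcal/mol allowed; the ranking is the same both times: the methoxy member lies lower in the gas phase and in the conductor-like model of acetonitrile.

How often such an estimate holds was counted on some computed cases of the class; for further cases it may hold less often.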